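`N#C/[CH:3]=[CH:2]/[CH:4]=[CH2:5].CC(=O)/[CH:6]=[CH:1]/Cl`

I start with the ring in which the bonds change. At the saddle point the reacting atoms C1, C3, C2, C4, C5 and C6 form a ring of six, endo, with the diene s-cis.

The diene is `N#C/[CH:3]=[CH:2]/[CH:4]=[CH2:5]`. It carries a cyano group on C3. Its other end, C5, is a plain methylene carbon. The partner is `CC(=O)/[CH:6]=[CH:1]/Cl`. It has chlorine on C1 and an acetyl group on C6.

Now I pair the ends. C5-C6 forms. C3-C1 forms. That puts the carbon with the cyano group next to the carbon with chlorine. The methylene carbon ends up next to the carbon with the acetyl group. Inside the diene, C5-C4 drops to a single bond. C2-C3 drops to a single bond. C4-C2 rises to a double bond. In the partner, C6-C1 drops to a single bond. I write the product: `CC(=O)[C@@H:6]1[CH2:5][CH:4]=[CH:2][C@H:3](C#N)[C@H:1]1Cl`. It is a cyclohexene with three stereocentres in a row.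

The saddle point and the minima on both sides were optimised at B3LYP-D3(BJ)/def2-SVP. Every other level is a single point on those structures. I need a convention before any energy: barriers are counted from the separated molecules; unless something else is named they are given in electronic energy, in the gas phase, at B3LYP-D3(BJ)/def2-SVP.

What is open? How does the barrier respond when I go from the level of the geometries to each of the other three? And what is the barrier at each?

I commit to an order by name. One level stands alone and goes in front. Two levels share a name and differ in basis set, and I keep that pair side by side. Shifts before barriers.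

For the lone level, in electronic energy in the gas phase, the change from B3LYP-D3(BJ)/def2-SVP to M06-2X/def2-TZVP//B3LYP-D3(BJ)/def2-SVP raises the barrier, counted from the separated molecules, by 5.4 kcal/mol. Next the pair, beginning with the basis set of the geometries: in electronic energy in the gas phase, the change from B3LYP-D3(BJ)/def2-SVP to ωB97X-D/def2-SVP//B3LYP-D3(BJ)/def2-SVP raises the barrier, counted from the separated molecules, by 4.6 kcal/mol. With the other basis set, in electronic energy in the gas phase, the change from B3LYP-D3(BJ)/def2-SVP to ωB97X-D/6-311+G(d,p)//B3LYP-D3(BJ)/def2-SVP raises the barrier, counted from the separated molecules, by 6.5 kcal/mol.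

Now the barriers themselves, same order. The optimisation level itself yields a 12.3 kcal/mol barrier in electronic energy above the separated molecules at B3LYP-D3(BJ)/def2-SVP in the gas phase. The single point that I took in front comes out as a 17.7 kcal/mol barrier in electronic energy above the separated molecules at M06-2X/def2-TZVP//B3LYP-D3(BJ)/def2-SVP in the gas phase. Then the pair: I note a 16.9 kcal/mol barrier in electronic energy above the separated molecules at ωB97X-D/def2-SVP//B3LYP-D3(BJ)/def2-SVP in the gas phase. To close, the computed value is an 18.8 kcal/mol barrier in electronic energy above the separated molecules at ωB97X-D/6-311+G(d,p)//B3LYP-D3(BJ)/def2-SVP in the gas phase.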